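`C=[C:4]([C:3](N)=[C:9](N)[NH2:6])[CH3:1]`

One amino group sits on C3 and two sit on C9, one of them through N6, and C4 carries the methyl carbon C1 and a methylene end, in the step `C=[C:4]([C:3](N)=[C:9](N)[NH2:6])[CH3:1]>>[CH4:1].[H]/[N:6]=[C:9](\N)[C:3](N)=[C:4]=C`. In this step a carbon-hydrogen bond forms, a carbon-carbon bond breaks, a hydrogen-nitrogen bond breaks, a carbon-carbon single bond becomes a double bond, a carbon-nitrogen single bond becomes a double bond and a carbon-carbon double bond becomes a single bond; the steps of its class, steps that start from one molecule, taken from a public data set and computed anew, all share this pattern of bonds between the same elements. For the class it counts which bonds change and which of them share an atom, nothing else in the molecule; no member has more than 9 non-hydrogen atoms. The reactant `C=[C:4]([CH3:1])[C:3](N)=[C:9](N)[NH2:6]` is an open-chain diene: C3-C9 is one of its double bonds, the other joins C4 to the methylene end, and C3-C4 is the single bond between them. H6 is one of the two hydrogens on N6, which stands at one end of the chain N6, C9, C3, C4, C1, with the methyl carbon C1 at the other end. The N6-H6 bond breaks and the C1-H6 bond forms, and the C1-C4 bond breaks in the same step, giving methane, `C`. C9-N6 rises to a double bond, C3-C9 drops to a single bond and C3-C4 rises to a double bond. The second product, `[H]/[N:6]=[C:9](\N)[C:3](N)=[C:4]=C`, is an allene with C4 at its centre, and N6 now bears one hydrogen. At the saddle point the reacting atoms form a ring of six atoms. On geometries from B3LYP-D3(BJ)/def2-SVP throughout: electronic energies in the gas phase, with barriers from the minimum at the reactant end of the path. This step's barrier is 73.0 kcal/mol at B3LYP-D3(BJ)/def2-SVP and 77.5 kcal/mol at ωB97M-V/def2-TZVP: it moves by +4.5 kcal/mol. Among the 30 steps of its class computed alike the median move is +6.8 kcal/mol; between +3.5 kcal/mol and +9.2 kcal/mol lie eight of ten: this step lies inside that span. Take the barrier at B3LYP-D3(BJ)/def2-SVP of a next step computed alike and add the median of its class; the barrier at ωB97M-V/def2-TZVP should lie within 3.3 kcal/mol of that: the sum lay that near in eight of ten or more of the steps counted. With nothing added this step's barrier at B3LYP-D3(BJ)/def2-SVP lies 4.5 kcal/mol from the one at ωB97M-V/def2-TZVP; the class's median brings it to 79.8 kcal/mol, which is 2.3 kcal/mol off: within the allowance. The 30 steps counted include this step.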